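Look at the two structures with me, with nothing else at hand. The starting material is `C/C(=C\N)C(=O)OO` and the product is `CC(=C=O)C(N)OO`. The forecaster thought at once of an oxygen that wanders from one carbon to another across a short carbon skeleton. What has to happen for that? With labels the step reads `C/[C:8]([C:7](=[O:5])[O:3]O)=[CH:2]\N>>C[C:8](=[C:7]=[O:5])[CH:2](N)[O:3]O`. O3 carries the hydroxyl group of the peroxy unit and sits on the acyl carbon C7. C7-O3 breaks and C2-O3 forms. C2 is the carbon that bears the amino group, and C8, with its methyl group, lies between C2 and C7. Count the reacting atoms: C7, C8, C2 and O3 make a ring of four atoms at the transition state.

How did the forecaster get from there to a barrier? The forecaster reasoned that the amino group pushes electrons through the double bond toward the carbonyl group, so that C2 should be the natural target for an attacking oxygen. It reasoned that this should help the new bond. Against that, the forecaster judged the peroxide oxygen a poor nucleophile. The forecaster argued that the product side, with its ketene unit and a saturated C2, should be the less stable one. The forecaster reasoned that a shift through so small a ring should be costly.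

And the look of the transition state? The forecaster inferred from the less stable product side that the transition state should be late. The new bond C2-O3 was expected to be fairly short already, and the old bond C7-O3 was expected to be stretched beyond its normal length and past the new bond.

Now to what the calculation gives, geometry first. At the start of the path the calculation finds C7-O3 measuring 1.37 Å at the reactant end of the path, and at the other end it finds C2-O3 measuring 1.44 Å at the product end of the path. Between these two lies a saddle point with a single imaginary frequency of 180i cm-1. Which of the two bonds to O3 is the long one there? The calculation finds that C7-O3 at the transition state, 1.63 Å, is shorter than C2-O3, 1.93 Å.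

How far have the bonds changed? A word on terms: by bond order is meant the Wiberg bond order in the IAO basis, by charge the IAO charge, at B3LYP-D3(BJ)/def2-SVP. The calculation gives C2-O3 with a bond order of 0.37 at the transition state and C7-O3 with a bond order of 0.60. In terms of the way covered, C2-O3 has covered 40% of the way to its product bond order, and C7-O3 has covered 43% of the way to its product bond order. For the pair, on average the two forming and breaking bonds stand at 41% of their change in bond order. The carbon skeleton goes along, and the calculation gives C8-C2 with a bond order of 1.03 and C7-C8 with a bond order of 1.46. You can ask what C2 feels while O3 approaches: the calculation puts 0.02 e on C2 at the reactant end of the path and 0.19 e on C2 at the transition state.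

Now the energies, and you need the convention for them: the level is M06-2X/def2-TZVP//B3LYP-D3(BJ)/def2-SVP in the gas phase and the energies are given in electronic energy, unless something else is named; a barrier is counted from the minimum at the reactant end of the path. How high is the saddle point? According to the calculation, the same saddle point gives a barrier in electronic energy above the minimum at the reactant end of the path in the gas phase of 50.5 kcal/mol at B3LYP-D3(BJ)/def2-SVP, 50.7 kcal/mol at ωB97M-V/def2-TZVP and 53.6 kcal/mol at M06-2X/def2-TZVP. And where does the path end? The calculation gives a reaction energy of 28.5 kcal/mol in electronic energy between the minima at the two ends of the path at M06-2X/def2-TZVP//B3LYP-D3(BJ)/def2-SVP in the gas phase.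

That leaves the guesses, one by one. On the height: the blind forecast of 38.0 kcal/mol for the barrier in electronic energy above the minimum at the reactant end of the path at M06-2X/def2-TZVP//B3LYP-D3(BJ)/def2-SVP in the gas phase came out 15.6 kcal/mol too low. On the place of the saddle point along the path: the blind forecast that the transition state would be late does not hold: the transition state is central. On the new bond: the blind forecast of 1.85 Å for C2-O3 at the transition state came out 0.08 Å too short, which counts as a hit. On the old bond: the forecast of 1.95 Å for C7-O3 came out 0.32 Å too long.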